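The bonds to be made in `N#CC[C:6]#[N+:9][S-:7].C[C:5](C)=[CH:8]c1ncco1>>C[C:5]1(C)[S:7][N:9]=[C:6](CC#N)[C@H:8]1c1ncco1` are C6-C8 and S7-C5, and the two existing bonds that change their order are C6-N9 and C8-C5. The step drawn here, read from left to right, is a 1,3-dipolar cycloaddition of a nitrile sulfide to an alkene.

The nitrile sulfide is `N#CC[C:6]#[N+:9][S-:7]`. Its reacting chain runs from C6 through N9 to S7, with a triple bond between C6 and N9, a formal plus charge on N9 and a formal minus charge on S7. Beyond that chain, C6 carries a methylene group, and this methylene carries a cyano group, which takes no part in the bond changes as drawn.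

The alkene is `C[C:5](C)=[CH:8]c1ncco1`. Its double bond joins C5 and C8. C5 carries two methyl groups and no hydrogen. C8 carries one hydrogen and an oxazole ring, attached through the ring carbon that stands between the ring oxygen and the ring nitrogen.

The drawing pairs the ends in one way: the carbon of the nitrile sulfide goes to the alkene carbon bearing the oxazole, and the sulfur goes to the alkene carbon bearing the two methyl groups. C6-C8 forms and S7-C5 forms. In the same step, C6-N9 drops to a double bond and C8-C5 drops to a single bond.

The product, `C[C:5]1(C)[S:7][N:9]=[C:6](CC#N)[C@H:8]1c1ncco1`, holds a new five-membered ring made up of C5, S7, N9, C6 and C8. In it, C5 bears sulfur beside its two methyl groups, N9 is bound to S7, and C8 is a stereocentre as drawn.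

Barriers from the separated molecules, in electronic energy, in the gas phase, on geometries optimised at B3LYP-D3(BJ)/def2-SVP. At M06-2X/def2-TZVP this step's barrier is 9.0 kcal/mol, at ωB97M-V/def2-TZVP 6.7 kcal/mol: a move by -2.3 kcal/mol. The class's own record, 462 steps computed alike: a median move of -1.4 kcal/mol, eight of ten from -2.1 kcal/mol to -0.9 kcal/mol: this step lies under the lower end of that span. Add the class's median to a barrier at M06-2X/def2-TZVP: in eight of ten or more of these steps the sum lay within 0.7 kcal/mol of the barrier at ωB97M-V/def2-TZVP; on a next step of the class allow for as much. This step's own sum, 7.6 kcal/mol, misses its barrier at ωB97M-V/def2-TZVP by 0.9 kcal/mol: more than the allowance; without the median added the miss is 2.3 kcal/mol; this step is itself among the 462 steps counted.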